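Two cyano groups and a furan ring sit on or next to the reacting atoms of `N#C[C:10]1=[C:11](C#N)[C@H:9]2[CH2:5][CH2:3][C@@H:7]1[CH:6]=[C:1]2c1ccoc1>>N#C[c:10]1[c:11](C#N)[cH:9][c:1](-c2ccoc2)[cH:6][cH:7]1.[CH2:5]=[CH2:3]`. As drawn, from left to right, this step is a retro-Diels-Alder loss of an alkene from a bicyclooctadiene to an arene. The reactant `N#C[C:11]1=[C:10](C#N)[C@H:7]2[CH:6]=[C:1](c3ccoc3)[C@@H:9]1[CH2:5][CH2:3]2` is a bicyclic compound whose two bridgehead carbons, C7 and C9, each carry one hydrogen, and three bridges of two carbons each run between them. One bridge is two methylene groups, with C3 on C7 and C5 on C9. In the second, C10 and C11 are joined by a double bond and each bears a cyano group; C10 is attached to C7 and C11 to C9. In the third, C6 and C1 are joined by a double bond; C6 bears one hydrogen and is attached to C7, while C1 is attached to C9 and bears the furan ring through a ring carbon that has no bond to the ring oxygen. C9-C5 breaks and C7-C3 breaks, and C3-C5 rises to a double bond, which gives ethylene, `C=C`. The six carbons C1, C6, C7, C10, C11 and C9 make up a six-membered ring in the reactant, and in `N#C[c:10]1[cH:7][cH:6][c:1](-c2ccoc2)[cH:9][c:11]1C#N` that ring is a benzene ring. C9-C11, C9-C1, C10-C7 and C7-C6 gain double-bond character, and the drawn double bonds C11-C10 and C6-C1 become bonds of the benzene ring. All barriers rest on electronic energies from B3LYP-D3(BJ)/def2-SVP; every barrier is taken from the reactant at its lowest located minimum; the geometries are those optimised in the gas phase, and a solvent model enters by single-point energies on them. This step's barrier is 31.2 kcal/mol in the gas phase and 30.1 kcal/mol in a conductor-like polarizable continuum model of acetonitrile; that makes a shift of -1.1 kcal/mol. In the class as counted, 158 steps, the shifts centre on a median of -0.7 kcal/mol, with eight of ten inside -1.2 kcal/mol to -0.1 kcal/mol; this step is one of the counted; it lies within that span. Should a further step of the class come up, the estimate of the barrier in the conductor-like model of acetonitrile is the value in the gas phase less 0.7 kcal/mol, plus or minus 0.6 kcal/mol, the span's greatest distance from the median; no error of a continuum model is in that margin, only the spread of the shift; with 0.6 kcal/mol of margin on 0.7 kcal/mol, eight cases of ten share the sign of the shift, while its size runs from -1.2 kcal/mol to -0.1 kcal/mol. Taking this step as the case, 31.2 kcal/mol less 0.7 kcal/mol is 30.5 kcal/mol; the calculation in the conductor-like model of acetonitrile gives 30.1 kcal/mol, and that leaves 0.4 kcal/mol, inside the margin; the barrier in the gas phase, left as it is, lies 1.1 kcal/mol from the value computed in the conductor-like model of acetonitrile.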